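Bonds to make and break in `[CH:9]#[N+:5][S-:3].CC(=O)[C:1]1=[CH:8]CCCC1>>CC(=O)[C@@:1]12CCCC[C@@H:8]1[CH:9]=[N:5][S:3]2`: two form, C9-C8 and S3-C1, and none breaks outright. The step drawn here, read from left to right, is a 1,3-dipolar cycloaddition of a nitrile sulfide to an alkene. The other two changes are changes of bond order. C9-N5 drops to a double bond, from the triple bond drawn in the reactant. C8-C1 drops to a single bond.

Now the molecules. The nitrile sulfide `[CH:9]#[N+:5][S-:3]` is a bare chain of C9, N5 and S3. C9 carries one hydrogen and is triply bonded to N5. N5 has the formal plus charge, S3 the formal minus charge, and the two are joined by a single bond as drawn. That hydrogen is the only substituent on the chain.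

The alkene `CC(=O)[C:1]1=[CH:8]CCCC1` is a cyclohexene ring with an acetyl group on it. The double bond C8-C1 lies in the six-membered ring. C1 bears the acetyl group through its carbonyl carbon and has no hydrogen. C8 bears one hydrogen. The other four ring atoms are methylene carbons, and none of them takes part in a bond change.

The drawing fixes the pairing: C9, the carbon end of the nitrile sulfide, goes to C8, and S3, the sulfur end, goes to C1.

The product `CC(=O)[C@@:1]12CCCC[C@@H:8]1[CH:9]=[N:5][S:3]2` has a new five-membered ring of C1, C8, C9, N5 and S3, fused to the six-membered ring along C8-C1. C1 now bears S3 as well as the acetyl group, C8 now bears C9 as well as its hydrogen, and both are drawn as stereocentres. The formal charges on N5 and S3 are gone.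

Geometries from B3LYP-D3(BJ)/def2-SVP; on them electronic energies in the gas phase, barriers from the separated molecules. From B3LYP-D3(BJ)/def2-SVP to B3LYP-D3(BJ)/def2-TZVP this step's barrier goes from 3.9 kcal/mol to 7.0 kcal/mol: by +3.1 kcal/mol. The 453 steps of its class computed alike show +3.0 kcal/mol in the median for that change, eight of ten between +2.2 kcal/mol and +4.1 kcal/mol: this step lies inside that span. The barrier at B3LYP-D3(BJ)/def2-SVP with the class's median added came within 1.1 kcal/mol of the barrier at B3LYP-D3(BJ)/def2-TZVP in eight of ten or more of these steps: allow for as much on a next step of the class. Held against this step: the sum, 6.9 kcal/mol, lies 0.1 kcal/mol from the barrier at B3LYP-D3(BJ)/def2-TZVP, 7.0 kcal/mol: inside the allowance.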